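A: In `CSc1c[c:6]([O:10][CH2:8][CH:2]=[CH2:3])[cH:7][cH:1][cH:4]1>>CSC1=C[C:6](=[O:10])[C@@H:7]([CH2:3][CH:2]=[CH2:8])[CH:1]=[CH:4]1` the bond to make is C7-C3 and the bond to break is O10-C8.

B: Where do those atoms sit?

A: O10 is the ether oxygen on ring carbon C6, and it carries the allyl chain C8, C2, C3, with its double bond at C2-C3. C3 is the terminal methylene of that chain. C7 is a ring carbon next to C6 and bears one hydrogen.

B: C6 has two ring neighbours. What about the other one?

A: It lies between C6 and the carbon that bears the methylthio group, and it keeps its hydrogen and gains no carbon substituent in this step. C7 is the neighbour that takes the chain, and it stands opposite the sulfur-bearing carbon in the ring.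

B: So the terminal carbon of the chain bonds to the ring while the oxygen lets go of the other end. What happens to the chain itself?

A: It is transposed. C2-C3 drops to a single bond and C8-C2 rises to a double bond, so C8 is the terminal methylene in the product and C3 is the carbon attached to the ring.

B: And the benzene ring?

A: It is gone as drawn. C6-O10 rises to a double bond, which makes a ketone, and C7-C6 and C7-C1 drop to single bonds. C1-C4 rises to a double bond. C7 ends as a saturated stereocentre carrying one hydrogen and the allyl group, and the product is a cyclohexadienone with the methylthio group still on its carbon.

B: What shape does the saddle point take?

A: A chair: C6, O10, C8, C2, C3 and C7 form a ring of six atoms, and C7-C1 and C1-C4 lie outside it.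

B: How high is it?

A: Each number in a solvent rests on single points at the gas-phase geometries, in electronic energy at B3LYP-D3(BJ)/def2-SVP, and is set against the gas phase; the barrier is counted from the minimum at the reactant end of the path; up to 0.5 kcal/mol counts as about the same. For this rearrangement the calculation finds a barrier of 32.7 kcal/mol in the gas phase.

B: Acetonitrile lowers the barrier by 1.4 kcal/mol in the conductor-like model and lowers it by 0.8 kcal/mol in SMD.

A: Toluene lowers the barrier by 0.8 kcal/mol in the conductor-like model and lowers it by 0.5 kcal/mol in SMD: the second counts as about the same as in the gas phase.

B: Of the two solvents in the conductor-like model, acetonitrile gives the lower barrier, by 0.6 kcal/mol.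

A: By charge is meant the IAO charge.

B: The labelled atoms are C6, C7, C1 and C4 of the ring, the ether oxygen O10, and C8, C2 and C3 of the allyl chain; at them C7-C3 forms, O10-C8 breaks, C6-O10, C8-C2 and C1-C4 rise to double bonds, and C7-C6, C2-C3 and C7-C1 drop to single bonds.

A: Signs aside, the labelled atoms bear 0.19 e more charge at the transition state than at the reactant end of the path.

B: In every 100 steps computed alike whose labelled atoms bear over 0.10 e more charge, signs aside, at the transition state, acetonitrile in the conductor-like model lowers the barrier in 64, raises it in 15 and leaves it about the same in 21: this step belongs to the 64 with the lower barrier; in SMD acetonitrile lowers this step's barrier.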